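The forecaster's first look falls on this step: `C/[C:7](O)=[CH:9]/[C-:5]=[NH2+:8]>>C[CH:7](O)[C:9]#[C:5][NH2:8]`. The forecaster thought of a hydrogen shift across the C7-C9 double bond. I commit to reading the drawing before anything else.

C7 carries the methyl and hydroxyl groups. C9 carries H9 and is joined to C5. C5 bears a formal minus charge and is double-bonded to N8, which bears a formal plus charge. On the right of the arrow, the former H9 sits on C7. So C7-H9 forms and C9-H9 breaks. C7-C9 drops to a single bond. N8-C5 drops to a single bond too. C9-C5 is drawn as a triple bond, and N8 is a neutral amine nitrogen.

Next I walk through the forecaster's reasoning. The forecaster pictured the hydrogen travelling over a three-centre bridge spanning C9 and C7. Such a bridge would normally be costly. The forecaster argued that three things would help here. The hydroxyl oxygen and the departing pi bond should leave C7 ready to receive the hydrogen. The lone pair on C5 should feed the forming triple bond and relieve C9 of charge. The forecaster expected the iminium to act as a sink, so that no formal charge would have to build on carbon.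

Then comes the energy argument. The forecaster judged the charge-separated reactant to be intrinsically high in energy. The collapse to a neutral alkyne should run strongly downhill. The forecaster concluded that the transition state would be early and would resemble the reactant. C9-H9 should be only modestly stretched there, and C7-H9 should still be long. The forecaster inferred that the barrier would stay beneath what a shift across an ordinary neutral alkene would demand.

Now I turn to the calculation, and I start with the height. Unless something else is named, an energy here is an electronic energy at ωB97M-V/def2-TZVP on geometries from B3LYP-D3(BJ)/def2-SVP in the gas phase, and a barrier is counted from the minimum at the reactant end of the path. The calculation gives a barrier of 59.9 kcal/mol in electronic energy above the minimum at the reactant end of the path at ωB97M-V/def2-TZVP//B3LYP-D3(BJ)/def2-SVP in the gas phase. The blind forecast of 24.0 kcal/mol for the barrier in electronic energy above the minimum at the reactant end of the path at ωB97M-V/def2-TZVP//B3LYP-D3(BJ)/def2-SVP in the gas phase came out 35.9 kcal/mol too low.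

I move on to the migrating hydrogen. The calculation finds a single imaginary frequency of 1238i cm-1. Of the stretching of the two forming and breaking bonds in the imaginary mode, C7-H9 makes up 58%.

Now the bond that breaks. The optimised path has a C9-H9 distance of 1.10 Å at the reactant end of the path, and next comes a C9-H9 distance of 1.33 Å at the transition state. The forecast of 1.24 Å for C9-H9 came out 0.09 Å too short, which counts as a hit.

Now the bond that forms. The saddle point has a C7-H9 distance of 1.43 Å. The forecast of 1.42 Å for C7-H9 came out 0.01 Å too short, which counts as a hit. I also note a C7-H9 distance of 1.11 Å at the product end of the path.

I want a second measure of the bonding. By bond order is meant the Wiberg bond order in the IAO basis, by charge the IAO charge, at B3LYP-D3(BJ)/def2-SVP. Around the hydrogen I find a C7-H9 bond order of 0.41 at the transition state and a C9-H9 bond order of 0.43. Along the heavy-atom chain I find an N8-C5 bond order of 1.41, a C9-C5 bond order of 1.82 and a C7-C9 bond order of 1.26.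

How far has each bond come? C7-H9 has covered 45% of the way to its product bond order. C9-H9 has covered 54% of the way to its product bond order. On average the two forming and breaking bonds stand at 50% of their change in bond order. Along the path the bonds change in one stage, with a synchronicity of 0.91 at the transition state. The blind forecast that the transition state would be early does not hold: the transition state is central.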